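`C[C:2]1=[C:5](c2ccncc2)[C@@H:6]2CC[C@H:8]1[C:1]2=[O:3]`

The bonds at stake are C6-C1 and C8-C1, which break in `C[C:2]1=[C:5](c2ccncc2)[C@@H:6]2CC[C@H:8]1[C:1]2=[O:3]>>C[C:2]1=[CH:8]CC[CH:6]=[C:5]1c1ccncc1.[C-:1]#[O+:3]`; no bond is marked as forming. Read the reactant with care. C1 carries O3 and is bonded to C6 and to C8. C6 is bonded to C5, C8 is bonded to C2, and C5 and C2 share the double bond, with a methyl group on C2 and a pyridine ring on C5. A chain of two methylene groups also links C6 and C8. This gives a six-membered ring of C2, C5, C6, C8 and the two methylene carbons, bridged across by C1.

In the drawn product that six-membered ring remains, with C1 gone from the structure. C6-C5 rises to a double bond, C2-C8 rises to a double bond, and C5-C2 drops to a single bond, which leaves the diene `CC1=CCCC=C1c1ccncc1`. C1-O3 rises to a triple bond, and C1 and O3 leave as `[C-]#[O+]`. The step drawn here, read from left to right, is a cheletropic loss of carbon monoxide from a cyclic ketone to a diene.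

Every height and every distance for C6-C1 and C8-C1 has to come from the calculation. Unless something else is named, barriers are counted from the minimum at the reactant end of the path and given in electronic energy, in the gas phase, at B3LYP-D3(BJ)/def2-SVP. The charges are IAO charges and the bond orders are of Wiberg's kind, in the IAO basis. The path runs in one stage.

Take the two bonds to C1 on the climb. How long is each of them at an identified place on the path, and what energy has been paid there? Once 25% of the stretch of the path in which the bonds change lies behind, the electronic energy at B3LYP-D3(BJ)/def2-SVP in the gas phase has come to 27.3 kcal/mol above the minimum at the reactant end of the path; C6-C1 measures 1.85 Å (bond order 0.70), C8-C1 measures 1.84 Å (0.70).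

One point proves little, so where does the transition state lie? The transition state comes at 49% of the stretch of the path in which the bonds change. And how high does it stand? The calculation gives a barrier of 37.8 kcal/mol at B3LYP-D3(BJ)/def2-SVP in the gas phase, in electronic energy, above the minimum at the reactant end of the path. The same saddle point, recomputed, carries a barrier of 40.7 kcal/mol at ωB97M-V/def2-TZVP//B3LYP-D3(BJ)/def2-SVP in the gas phase, in electronic energy, above the minimum at the reactant end of the path. How far have the bond changes come there? Judged by how far the bond changes have come at the transition state, 57% on average (under 40% early, over 60% late), the transition state is central; the per cent of the stretch says where it lies on the way, which is another measure.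

C1 is held by two bonds of the same drawn kind, but a drawing is no evidence for how they behave. Does C6-C1 break ahead of C8-C1, or do the two go in step? Along the path C6-C1 and C8-C1 change together. Is either of them further along at the transition state itself? C6-C1 and C8-C1 are about equally far along at the transition state.

Past the transition state, what is left of C6-C1 and C8-C1? Once 98% of the stretch of the path in which the bonds change lies behind, the electronic energy at B3LYP-D3(BJ)/def2-SVP in the gas phase has come to 22.3 kcal/mol above the minimum at the reactant end of the path; C6-C1 measures 2.63 Å (bond order 0.05), C8-C1 measures 2.64 Å (0.05).

The path goes on beyond the point at 98% of that stretch: the energy there is still 12.0 kcal/mol above the minimum at the product end of the path. The whole step comes to a 10.3 kcal/mol reaction energy at B3LYP-D3(BJ)/def2-SVP in the gas phase, in electronic energy, between the minima at the two ends of the path.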